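What happens to the atoms in `CCOC(=O)[C:5]#[C:8][CH2:6][O:9][CH:1]=[CH2:4]>>CCOC(=O)[C:5]([CH2:4][CH:1]=[O:9])=[C:8]=[CH2:6]`, and how high is the barrier for it?

Begin with the bonds that have to be made and broken. C4-C5 has to form, and O9-C6 has to break. Those are the only two links between heavy atoms that appear or vanish outright; four other bonds change their order.

To see how, read the reactant along its chain. C4 is the terminal methylene carbon of the vinyl group, doubly bonded to C1, and C1 carries O9. O9 is the ether oxygen, and its other neighbour is the methylene carbon C6. C6 is attached to the alkyne carbon C8, and C8 is triply bonded to C5, the alkyne carbon that bears the ester group. So the chain runs C4, C1, O9, C6, C8, C5, and the new bond joins its two ends. At the saddle point these reacting atoms form a ring of six atoms.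

Now go round the atoms one at a time. Once O9-C6 is broken, O9 is attached to C1 alone, and C1-O9 rises to a double bond: this is the aldehyde group of the product. C4-C1 drops to a single bond, and C4 becomes the methylene link between the aldehyde carbon and C5. On the other side of the chain, C6-C8 rises to a double bond, which leaves C6 as a terminal methylene carbon. C8-C5 goes from triple to double. C8 then has double bonds to both C6 and C5, and that is the allene unit of the product. The ester group stays on C5, and none of its bonds is among those that change. The product has neither the alkyne nor the vinyl ether of the reactant.

No structure was relaxed in a solvent: each number there rests on single points at the gas-phase geometries and is set against the gas phase; energies are electronic, at B3LYP-D3(BJ)/def2-SVP, the barrier counted from the minimum at the reactant end of the path; 0.5 kcal/mol or less counts as about the same. The calculation finds a barrier of 26.8 kcal/mol in the gas phase. With the conductor-like model, acetonitrile lowers the barrier by 0.5 kcal/mol; toluene lowers it by 0.2 kcal/mol: both count as about the same as in the gas phase. With SMD, acetonitrile lowers the barrier by 0.6 kcal/mol; toluene lowers it by 0.3 kcal/mol: the second counts as about the same as in the gas phase. For each solvent the two continuum models, the conductor-like one and SMD, give barriers within 0.5 kcal/mol of each other. Charges are IAO charges.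

The labelled atoms are the vinyl carbons C4 and C1, the ether oxygen O9, the methylene carbon C6 and the alkyne carbons C8 and C5; at them C4-C5 forms, O9-C6 breaks, C1-O9 and C6-C8 rise to double bonds, C4-C1 drops to a single bond and C8-C5 goes from triple to double.

At the transition state the labelled atoms bear 0.14 e more charge, signs aside, than at the reactant end of the path. Of every 100 steps computed alike whose labelled atoms bear over 0.10 e more charge, signs aside, at the transition state, acetonitrile in the conductor-like model lowers the barrier in 64, leaves it about the same in 20 and raises it in 16: this step is one of the 20 with about the same barrier; in SMD acetonitrile lowers this step's barrier.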